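A: On seeing `C[C:4](=O)[CH:3](N)/[C:9](N)=[CH:6]\C>>C[C:4](=O)[CH:6](C)/[C:9](N)=[CH:3]/N`, the forecaster thought of an acetyl group sliding along a three-carbon frame.

B: Which bonds does that involve?

A: As drawn, C4-C6 forms and C3-C4 breaks, while C3-C9 rises to a double bond and C9-C6 drops to a single bond. The carbonyl group stays intact on both sides.

B: What did the forecaster picture for the passage between them?

A: The forecaster pictured a bridged, cyclic transition state with C4 roughly equidistant from C3 and C6.

B: And the amino groups on C9 and C3?

A: The forecaster reasoned that the amino group on C9 would enrich C6 and ready it to receive the carbonyl carbon. The forecaster thought the amino group on C3 should relieve the positive character building at C3 as C3-C4 lengthened.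

B: Did those two groups make the step look easy?

A: The forecaster argued that the step would still have to pay for bending the frame and the carbonyl carbon into a bridged shape with two partial bonds to one carbon. It expected the barrier to come from that bending.

B: Where along the path should the saddle point lie?

A: The forecaster reasoned that reactant and product were electronically similar, so the saddle point should lie near the middle of the path. Both partial bonds should be stretched to similar lengths, with the breaking bond the shorter of the two.

B: How high is the step in the calculation?

A: One convention first: the level is ωB97M-V/def2-TZVP//B3LYP-D3(BJ)/def2-SVP in the gas phase and the energies are given in electronic energy, unless something else is named; a barrier is counted from the minimum at the reactant end of the path. The computed climb is a barrier of 47.4 kcal/mol in electronic energy above the minimum at the reactant end of the path at ωB97M-V/def2-TZVP//B3LYP-D3(BJ)/def2-SVP in the gas phase. The blind forecast of 41.0 kcal/mol for the barrier in electronic energy above the minimum at the reactant end of the path at ωB97M-V/def2-TZVP//B3LYP-D3(BJ)/def2-SVP in the gas phase came out 6.4 kcal/mol too low.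

B: And between the two ends?

A: Next comes a reaction energy in electronic energy between the minima at the two ends of the path at ωB97M-V/def2-TZVP//B3LYP-D3(BJ)/def2-SVP in the gas phase that comes to -3.5 kcal/mol.

B: What kind of path is this?

A: The saddle point has a single imaginary frequency of 689i cm-1, and the path runs in one stage. The reacting atoms form a ring of four atoms there.

B: Take the forming bond.

A: In the calculation the product end of the path holds C4-C6 at 1.53 Å at the product end of the path, and the transition state has C4-C6 at 1.86 Å at the transition state. The forecast of 2.25 Å for C4-C6 came out 0.39 Å too long.

B: The breaking bond?

A: The optimised structure at the reactant end of the path has C3-C4 at 1.54 Å at the reactant end of the path, and the transition state has C3-C4 at 1.85 Å at the transition state. The forecast of 2.15 Å for C3-C4 came out 0.30 Å too long.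

B: Side by side?

A: C4-C6 at the transition state, 1.86 Å, and C3-C4, 1.85 Å, are about the same.

B: How does the motion over the saddle divide between them?

A: Of the stretching of the two forming and breaking bonds in the imaginary mode, C4-C6 makes up 55%; of the stretching of the two forming and breaking bonds in the imaginary mode, C3-C4 makes up 45%.

B: How far have the bonds come in bond order?

A: Charges are IAO charges and bond orders are Wiberg bond orders in the IAO basis, at B3LYP-D3(BJ)/def2-SVP. The transition state carries C4-C6 with a bond order of 0.57 at the transition state and C3-C4 with a bond order of 0.58. Beside them stand C3-C9 with a bond order of 1.11 and C9-C6 with a bond order of 1.14.

B: As a share of the whole change?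

A: C4-C6 stands at 59% of its change in bond order, and C3-C4 stands at 37% of its change in bond order. At the transition state, C4-C6 is further along than C3-C4. The two forming and breaking bonds have made 48% of their change in bond order on average at the transition state.

B: Where does that place the saddle point on the path?

A: On its position along the path: the blind forecast that the transition state would be central holds: the saddle point is central.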